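Two ketenes stand on the left of this step. In `[O:6]=[C:1]=CC(F)(F)F`, the central carbon C1 carries the oxygen O6, and the carbon next to it bears one hydrogen and a trifluoromethyl group. In `C[C:8](F)=[C:3]=O`, the central carbon C3 is doubly bonded to C8, and C8 bears a methyl group and a fluorine atom. The step drawn here, read from left to right, is a [2+2] cycloaddition of two ketenes to a 4-alkylidene beta-lactone (the diketene type). The new bonds are C8-C1 and C3-O6. C8-C3 drops to a single bond, and C1-O6 drops to a single bond as well. The drawn product, `C[C@@:8]1(F)[C:3](=O)[O:6]/[C:1]1=C\C(F)(F)F`, has a four-membered ring of C8, C1, O6 and C3, with a carbonyl group at C3 and an exocyclic double bond at C1 to the carbon that bears the trifluoromethyl group.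

The saddle point and the minima on both sides were optimised at B3LYP-D3(BJ)/def2-SVP, in the gas phase; each further level named below is a single point on those geometries. What barrier belongs to this saddle point at the level of the geometry? What do the single points give, and by how much do their numbers differ from it?

For all that follows, barriers are counted from the separated molecules; unless something else is named they are given in electronic energy, in the gas phase, at B3LYP-D3(BJ)/def2-SVP. The optimised saddle point has a barrier of 8.7 kcal/mol in electronic energy above the separated molecules at B3LYP-D3(BJ)/def2-SVP in the gas phase. A single point with the dispersion term removed gives a barrier of 13.9 kcal/mol in electronic energy above the separated molecules at B3LYP/def2-SVP//B3LYP-D3(BJ)/def2-SVP in the gas phase. A further single point, with the dispersion term kept and the basis set changed, gives a barrier of 7.5 kcal/mol in electronic energy above the separated molecules at B3LYP-D3(BJ)/6-31G(d)//B3LYP-D3(BJ)/def2-SVP in the gas phase.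

Now the reaction energies. The optimised minima give a -37.7 kcal/mol reaction energy in electronic energy between the separate, relaxed molecules of the two sides at B3LYP-D3(BJ)/def2-SVP in the gas phase. The single point named first comes to a -33.6 kcal/mol reaction energy in electronic energy between the separate, relaxed molecules of the two sides at B3LYP/def2-SVP//B3LYP-D3(BJ)/def2-SVP in the gas phase. The other single point comes to a -39.5 kcal/mol reaction energy in electronic energy between the separate, relaxed molecules of the two sides at B3LYP-D3(BJ)/6-31G(d)//B3LYP-D3(BJ)/def2-SVP in the gas phase.

Back at the saddle point, the two single points can each be set against the level of the geometry. In electronic energy in the gas phase, the change from B3LYP-D3(BJ)/def2-SVP to B3LYP/def2-SVP//B3LYP-D3(BJ)/def2-SVP raises the barrier, counted from the separated molecules, by 5.2 kcal/mol. For the change of basis set, in electronic energy in the gas phase, the change from B3LYP-D3(BJ)/def2-SVP to B3LYP-D3(BJ)/6-31G(d)//B3LYP-D3(BJ)/def2-SVP lowers the barrier, counted from the separated molecules, by 1.2 kcal/mol.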